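Read off the drawing, the reactant `N/[N:5]=[C:1](\N)[C:4](O)=[CH2:8]` is a chain of four reacting atoms: N5, C1, C4 and C8. N5 carries an amino group and is drawn with a double bond to C1. C1 bears a second amino group. C4 carries a hydroxyl group and is drawn with a double bond to C8, a terminal methylene carbon. In the product `N[N:5]1[CH2:8][C:4](O)=[C:1]1N` the two ends of the chain are joined, so a ring of four atoms is present. C8-N5 forms. C4-C8 drops to a single bond, C1-C4 rises to a double bond, and C1-N5 drops to a single bond. The amino and hydroxyl groups keep their places throughout.

From these structures the forecaster pictured an electrocyclic closure of a conjugated chain of four atoms. It reasoned that the ends of the chain would rotate while the new bond forms, so that a single transition state and a single stage should suffice. The forecaster argued that the amino group on C1 and the hydroxyl group on C4 would mainly stabilise the open chain. It thought that this conjugation would be largely given up in the small ring. The forecaster judged that the amino group on N5 would offer no help to the developing bond. The closure was expected to cost energy overall, and the forecaster inferred that the transition state should be late. For the height of the barrier, the forecaster assumed that the cost of the ring and of the lost conjugation would be paid mostly on the way up.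

Two conventions come ahead of the numbers. For the energies, unless something else is named, an energy here is an electronic energy at B3LYP-D3(BJ)/def2-SVP in the gas phase, and a barrier is counted from the minimum at the reactant end of the path. For the bonds, by bond order is meant the Wiberg bond order in the IAO basis, by charge the IAO charge.

The path can now be followed from the reactant end, with attention on the distance between the two ends of the chain. Near the start of the stretch, at 1% of the stretch of the path in which the bonds change the electronic energy at B3LYP-D3(BJ)/def2-SVP in the gas phase is 26.5 kcal/mol above the minimum at the reactant end of the path, with C8-N5 at 2.48 Å (bond order 0.11). What to look at next is the same contact near the middle of the stretch, where the energy and the bond order of the new bond can be read side by side. There, at 51% of that stretch the energy is 49.9 kcal/mol, with C8-N5 at 2.10 Å (bond order 0.45).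

Where along this stretch does the saddle point lie? According to the calculation, the transition state comes at 63% of the stretch of the path in which the bonds change. Regarding its character, the blind forecast that the transition state would be late does not hold: judged by how far the bond changes have come, the transition state is central. The forecast that the path would run in one stage holds: the path runs in one stage.

How high is the top of the path? The optimised saddle point corresponds to a barrier of 51.7 kcal/mol in electronic energy above the minimum at the reactant end of the path at B3LYP-D3(BJ)/def2-SVP in the gas phase. A single-point evaluation on the same geometries yields a barrier of 52.7 kcal/mol in electronic energy above the minimum at the reactant end of the path at ωB97M-V/def2-TZVP//B3LYP-D3(BJ)/def2-SVP in the gas phase. On the height, the blind forecast of 42.0 kcal/mol for the barrier in electronic energy above the minimum at the reactant end of the path at B3LYP-D3(BJ)/def2-SVP in the gas phase came out 9.7 kcal/mol too low.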